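`[cH:6]1[cH:10][n:7][n:1][cH:3][n:4]1.CC/[CH:9]=[CH:5]/[N+](=O)[O-]>>CC[C@@H:9]1[C@H:10]2[CH:6]=[N:4][C@H:3]([N:1]=[N:7]2)[C@H:5]1[N+](=O)[O-]`

`[cH:6]1[cH:10][n:7][n:1][cH:3][n:4]1.CC(C)(C)/[CH:9]=[CH:5]/[N+](=O)[O-]>>CC(C)(C)[C@H:9]1[C@@H:10]2[CH:6]=[N:4][C@@H:3]([N:1]=[N:7]2)[C@@H:5]1[N+](=O)[O-]`

One class holds both reactions shown: taken from left to right as drawn, either one is a Diels-Alder reaction of an azine with an alkene or allene.

The single change between the two reactions is the group on C9: an ethyl group in the ethyl member, a tert-butyl group in the tert-butyl member. Two molecules stand on the left-hand side of each reaction. One, common to both members, is the six-membered triazine ring, with the atoms C6, C10, N7, N1, C3 and N4 in that sequence around it. The other is a nitroalkene: a double bond joins C9 and C5, C5 carries the nitro group, and C9 carries the varied group. One molecule stands on the right-hand side of each reaction, a bicyclic product in which C3 and C10 are the bridgeheads, linked by three two-atom bridges: C9-C5, N7-N1 and C6-N4. The right-hand side has two bonds that the left-hand side lacks: C10-C9 and C3-C5 form. No connection between two atoms is broken. C9-C5 drops to a single bond, as do C10-N7, N1-C3, C6-C10 and C3-N4, while N7-N1 and C6-N4 rise to double bonds. The varied group stands directly on C9, an atom whose bonds change, on both sides: on the left-hand side at one end of the double bond, on the right-hand side on a ring carbon bonded to C10 and C5.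

Reaction energies are ranked with their signs, the more negative being the lower, and not ranked at 1.0 kcal/mol or less apart; the level B3LYP-D3(BJ)/def2-SVP and the gas phase are common to the four reaction energies; reactants and products keep the structures optimised at B3LYP-D3(BJ)/def2-SVP, where their harmonic frequencies are computed as well; a reaction energy is, for both members, the difference between the separate, relaxed molecules of the two sides, left-hand side subtracted from right-hand side; free energy is meant at 298.15 K, with each molecule as an ideal gas at 1 atm; two molecules end as one in both reactions: translation and rotation are given up for vibration, a loss of entropy that the free energy counts and the electronic energy does not.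

Taken in electronic energy, the reaction energy is -13.1 kcal/mol in the ethyl member's case and -12.7 kcal/mol in the tert-butyl member's: a difference of 0.4 kcal/mol, too close to call.

In free energy, 4.7 kcal/mol is computed as the reaction energy of the ethyl member, 5.9 kcal/mol as that of the tert-butyl member: a difference of 1.2 kcal/mol, and the ethyl member lies lower.

On paper, the tert-butyl member's reaction forwards and the ethyl member's backwards add up to an exchange, whose energy is the tert-butyl member's reaction energy less the ethyl member's.

The shifts from electronic energy to free energy are +17.8 kcal/mol (the ethyl member) and +18.6 kcal/mol (the tert-butyl member); the difference between the two changes by 0.8 kcal/mol, from +0.4 kcal/mol to +1.2 kcal/mol.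

In this class, where 319 pairs of 277 reactions are counted, signs aside, the median is 18.9 kcal/mol for a reaction energy's shift and 0.6 kcal/mol for a difference's change, and 1.1 kcal/mol bounds the change in eight pairs out of ten; a lower member is named in electronic energy in 233 pairs; in free energy that member stays lower in 213, gives way in none, and the call is too close in 20; the pairs counted for the class include this pair.

Given a further pair from this class, take the difference in free energy to be its value in electronic energy: within 1.1 kcal/mol of that value eight times out of ten; in 213 of the 233 ranked pairs the lower member stays the same; single reaction energies are shifted at least twice as much, 18.9 kcal/mol against 0.6 kcal/mol in the median; whether the harmonic treatment is right in itself, these counts do not say.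

For this pair the rule is off by 0.8 kcal/mol, a miss within the 1.1 kcal/mol that covers eight pairs in ten; and a ranking is possible in free energy (the ethyl member lower) but not in electronic energy.

How often such an estimate holds was counted on some computed cases of the class; for further cases it may hold less often.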